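`C[B:8](C)[C@H:7]1[CH:6]=[CH:1][CH:9]=[C:5]1c1ccc(Br)cc1`

B8-C6 to make, B8-C7 to break: can you find both bonds in `C[B:8](C)[C@H:7]1[CH:6]=[CH:1][CH:9]=[C:5]1c1ccc(Br)cc1>>C[B:8](C)[C@@H:6]1[CH:7]=[C:5](c2ccc(Br)cc2)[CH:9]=[CH:1]1`? The step drawn here, read from left to right, is a [1,5]-sigmatropic shift of a boryl group around a cyclopentadiene ring.

What is the reactant? Start with the ring. It has five carbons, and you can walk around it in the order C7, C6, C1, C9, C5 and back to C7. C7 is the one saturated ring carbon, and it carries a hydrogen and the boron atom B8. What does B8 carry besides? Two methyl groups, and that gives boron three carbon neighbours in the reactant. The other four ring carbons hold two double bonds as drawn, one between C6 and C1 and one between C9 and C5. C6, C1 and C9 each bear one hydrogen. C5 bears the aryl group, a phenyl ring with bromine opposite its point of attachment.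

Now look at the two ring neighbours of C7. One is C5, with the aryl group; the other is C6, with a hydrogen. Which of them receives boron? C6 does: B8-C7 breaks and B8-C6 forms in the same step. What happens to the double bonds of the ring? C6-C1 drops to a single bond, and so does C9-C5. C7-C5 rises to a double bond, and so does C1-C9.

What is new in the product, `C[B:8](C)[C@H:6]1[CH:1]=[CH:9][C:5](c2ccc(Br)cc2)=[CH:7]1`? C6 is now the saturated ring carbon, bearing its hydrogen and the dimethylboryl group. C7 keeps one hydrogen and is now doubly bonded to C5, which still bears the aryl group.

Geometries from B3LYP-D3(BJ)/def2-SVP; on them electronic energies in the gas phase, barriers from the reactant at its lowest located minimum. This step's barrier is 4.1 kcal/mol at B3LYP/def2-SVP and 4.8 kcal/mol at B3LYP-D3(BJ)/def2-SVP: it moves by +0.7 kcal/mol. The 38 steps of its class computed alike show +0.1 kcal/mol in the median for that change, eight of ten between -0.9 kcal/mol and +0.8 kcal/mol: this step lies inside that span. A small median move, +0.1 kcal/mol: what counts on a next step of this class computed alike is the allowance, 1.0 kcal/mol around the barrier at B3LYP/def2-SVP with the median added: it held in eight of ten or more of these steps. On this step itself 4.1 kcal/mol with the median added gives 4.2 kcal/mol, 0.6 kcal/mol from the 4.8 kcal/mol at B3LYP-D3(BJ)/def2-SVP: within that allowance; with nothing added the two barriers lie 0.7 kcal/mol apart; this step is itself among the 38 steps counted.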